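Student: In this step, what sits at each reacting atom, and which bonds are new on the product side?

Tutor: Look at the groups on the reacting atoms in `CCC[C:9](CCC)=[C:6]=O.C[C:8]#[CH:3]>>CCC[C:9]1(CCC)[C:6](=O)[C:8](C)=[CH:3]1`. In `CCC[C:9](CCC)=[C:6]=O`, the ketene, C9 carries two propyl groups and is double-bonded to C6, and C6 is double-bonded to the oxygen atom. In `C[C:8]#[CH:3]`, the alkyne, C8 carries a methyl group, C3 carries one hydrogen, and a triple bond joins the two. The step drawn here, read from left to right, is a [2+2] cycloaddition of a ketene with an alkyne to a cyclobutenone. The product, `CCC[C:9]1(CCC)[C:6](=O)[C:8](C)=[CH:3]1`, is the cyclobutenone, and its ring holds four carbons: C9, C6, C8 and C3. Two bonds are new on the product side. C9-C3 forms between the carbon with the propyl groups and the alkyne carbon with the hydrogen. C6-C8 forms between the carbon with the oxygen and the alkyne carbon with the methyl group. No bond is gone outright: C9-C6 drops to a single bond, and C8-C3 drops to a double bond. In the product C9 is bonded to four carbons: C6, C3 and one from each propyl group. C8 and C3 are now the two alkene carbons of the ring.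

The energies are electronic, in the gas phase; the geometries come from B3LYP-D3(BJ)/def2-SVP and stay the same at both levels; each reaction energy is taken between the separate, relaxed molecules of the two sides. This step's reaction energy reads -43.7 kcal/mol at B3LYP-D3(BJ)/def2-SVP and -42.3 kcal/mol at ωB97M-V/def2-TZVP: the reaction energy shifts by +1.4 kcal/mol. Over 76 counted steps of this class, the shift has its median at +2.2 kcal/mol; +0.3 kcal/mol to +3.5 kcal/mol holds eight of ten; among those counted, this step lies inside that span. For a further step of this class, add 2.2 kcal/mol to its reaction energy at B3LYP-D3(BJ)/def2-SVP to estimate the one at ωB97M-V/def2-TZVP, give or take 1.9 kcal/mol (how far the span above reaches from its median); what the margin covers is the shift's spread among the counted steps, not the error of either level. This step by the rule: -43.7 kcal/mol plus 2.2 kcal/mol comes to -41.5 kcal/mol, where ωB97M-V/def2-TZVP gives -42.3 kcal/mol; the difference, 0.8 kcal/mol, is inside the margin.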